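`C[N:2]([SiH3:9])[C:6](OC1CC1)=[O:3]`

The nitrogen N2 of the reactant carries three groups: a methyl group, a silyl group attached through Si9, and the carbonyl carbon C6. Si9 has three hydrogens, and its fourth bond goes to N2. C6 is bonded to N2, to the carbonyl oxygen O3 by a double bond, and to a second oxygen that bears a cyclopropyl group. The molecule is a carbamate with silicon on its nitrogen. The reaction as drawn is `C[N:2]([SiH3:9])[C:6](OC1CC1)=[O:3]>>C/[N:2]=[C:6](\OC1CC1)[O:3][SiH3:9]`. Both sides hold the same atoms and carry no formal charge, so the step is an isomerisation. In the product, Si9 stands on O3, which is singly bonded to C6, and N2 is doubly bonded to C6 and still carries its methyl group. N2 and O3 are both neighbours of C6, so the silyl group passes between two atoms separated by one carbon. One bond to silicon is exchanged for another, and the carbon-oxygen double bond of the reactant gives way to a carbon-nitrogen double bond in the product. That makes four bonds that change: one forms, one breaks and two change their order. The cyclopropyl group keeps its three-membered ring on both sides, and no hydrogen changes its place. How high is the saddle point between these two structures?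

Energies are electronic, at B3LYP-D3(BJ)/def2-SVP; the barrier is counted from the minimum at the reactant end of the path; each number in a solvent rests on single points at the gas-phase geometries and is set against the gas phase; 0.5 kcal/mol or less counts as about the same. The calculation assigns the transfer of the silyl group from N2 to O3 a barrier of 19.6 kcal/mol in the gas phase. In the conductor-like model acetonitrile raises the barrier by 0.3 kcal/mol and toluene raises it by 0.1 kcal/mol: both count as about the same as in the gas phase. Si9 carries its three hydrogens on both sides of the reaction. In SMD acetonitrile lowers the barrier by 0.2 kcal/mol and toluene leaves it unchanged to the tenth of a kcal/mol: both count as about the same as in the gas phase. Which of the two continuum models is used, the conductor-like one or SMD, moves the barrier by no more than 0.5 kcal/mol for either solvent. The methyl group on N2 and the second oxygen on C6 keep their bonds on both sides of the reaction. The charges are IAO charges. The labelled atoms are the silicon Si9 of the silyl group, the nitrogen N2, the carbonyl carbon C6 and the carbonyl oxygen O3 of the reactant: Si9-O3 forms, Si9-N2 breaks, N2-C6 rises to a double bond and C6-O3 drops to a single bond. At the transition state the labelled atoms bear about as much charge, signs aside, as at the reactant end of the path. Take 100 steps computed alike whose labelled atoms bear about as much charge, signs aside, at the transition state: acetonitrile in the conductor-like model lowers the barrier in 51 of them, leaves it about the same in 33 and raises it in 16; this step is among the 33 with about the same barrier; in SMD acetonitrile leaves this step's barrier about the same.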